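Two reactants, one product, and I read them first: `O([C@@H](c1c(Cl)nc2ccccc2c1)c1cccs1)C[C:9]#[CH:5].C1([N:2]=[N+:1]=[N-:3])CCCCC1>>C([c:9]1[cH:5][n:2](C2CCCCC2)[n:1][n:3]1)O[C@H](c1sccc1)c1cc2ccccc2nc1Cl`.

The forecaster judged the alkyne to be essentially unactivated. The forecaster was shown the structures, the bonds that change, the method and the questions, and no number. It thought the methylene and its ether oxygen would do little to the frontier orbitals. The forecaster reasoned that the chloroquinoline and thiophene units would lie too far away to act electronically. The forecaster expected the main cost to be distortion of both partners. The azide would have to bend from linear, and the alkyne would have to bend at both carbons. From that cost it guessed a value for the barrier.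

Then the two forming bonds. The forecaster reasoned that C5 would be easier to approach and bend. It expected C9 to be slower to bond because it carries the methylene. The forecaster reasoned that N3 would bond later than N2. So it guessed C5-N2 as the shorter bond at the transition state and C9-N3 as the longer. I write those guesses down and move on.

This is a cycloaddition of an azide to a terminal alkyne that gives the 1,4-triazole.

Now I go over the drawing myself. C5 is the terminal alkyne carbon and carries one hydrogen. C9 is joined to the methylene beside the ether oxygen. N2 carries the cyclohexyl ring. N3 is the terminal nitrogen of the azide. In the product, C5-N2 and C9-N3 are new bonds. C5, C9, N2, N1 and N3 make up the new ring. That settles the atoms. Next comes the energy.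

The origin of both geometries and energies is a neural network potential named OrbMol v2. The potential was trained to match ωB97M-V with def2-TZVPD. Energies and geometries both include a correction from a small network trained on related steps at the potential's target DFT level. Barriers are counted from the partners' complex, in gas-phase electronic energy.

I start with the height of the step. The calculation assigns it a 25.9 kcal/mol barrier. The blind forecast of 21.0 kcal/mol for the barrier came out 4.9 kcal/mol too low. The start is one located arrangement of the partners, in one conformer, which need not be the lowest.

I take that number and go on. For the step as a whole I note an energy of reaction of -70.5 kcal/mol from start to end of the path.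

Now the geometry, and I begin with the product. Its two new bonds show C5-N2 of length 1.34 Å at the end of the path and C9-N3 measuring 1.36 Å at the end of the path.

Charges and Wiberg bond orders are from GFN2-xTB.

I turn to the saddle point. The two forming bonds carry a C5-N2 bond order of 0.28 at the saddle point and a C9-N3 bond order of 0.26. The alkyne carbons show a C5-C9 bond order of 2.59. The azide nitrogens show an N2-N1 bond order of 1.47 and an N1-N3 bond order of 2.09.

One length at a time, then. The optimised structure has a C5-N2 distance of 2.09 Å in the transition structure. The forecast of 2.07 Å for C5-N2 turned out 0.02 Å too short.

The other forming bond comes next, with C9-N3 measuring 2.20 Å at the saddle. The forecast of 2.24 Å for C9-N3 came out 0.04 Å too long.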